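Start with what the forecaster could see: two drawn molecules, the list of bonds that change, and the name of the method. What could it not see? Any length, any energy, any bond order from the calculation. Put yourself in that seat for a moment.

Here are the structures: partner A is `C[N-:4][N+:5]#[C:9]C(=O)OC`, which bears N4, N5 and C9, and partner B is `[CH:7]#[C:3]C#N`, which bears C3 and C7. In partner A, C9 carries a methyl ester group and N4 carries a methyl group and a formal negative charge, with N5 between them bearing the formal positive charge. In partner B, C3 carries a cyano group and C7 carries a hydrogen. The whole step is `COC(=O)[C:9]#[N+:5][N-:4]C.N#C[C:3]#[CH:7]>>COC(=O)[c:9]1[n:5][n:4](C)[cH:7][c:3]1C#N`. C9-C3 forms and N4-C7 forms, so a five-membered ring with two neighbouring nitrogen atoms closes.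

How did the reasoning go from there? The forecaster reasoned that the ester group and the cyano group both pull electrons, so that the orbital match of the two molecules would be less than ideal. It expected this to push the barrier up somewhat. Against that, the forecaster thought that this kind of dipole reacts readily and would cost little to bend. It also expected the stabilised ring of the product to help, so that the barrier should stay moderate even after the cost of bringing two molecules together. On the two new bonds, the forecaster argued that the cyano group should make C7 the more electrophilic end of the triple bond, and that N4 should be the more nucleophilic end of the dipole. It therefore expected the contact between N4 and C7 to be the shorter one at the saddle point, and the contact between C9 and C3 to be the longer one. Finally, the forecaster reasoned that a reactive dipole and a strongly exergonic ring closure should give an early transition state.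

Now turn to the calculation, geometry before energy. What does the path look like? You find that the path runs in one stage, and along the path N4-C7 and C9-C3 change together. The optimised saddle point, a ring of five reacting atoms, has a single imaginary frequency of 331i cm-1. In it you meet C9-C3 at 2.45 Å at the transition state. The forecast of 2.35 Å for C9-C3 is 0.10 Å shorter than the calculated value and counts as a hit. The other contact appears as N4-C7 at 2.25 Å. On that nitrogen-carbon distance, the forecast of 2.15 Å for N4-C7 is 0.10 Å shorter than the calculated value and counts as a hit.

How far have the bonds come? A word on definitions: the charges are IAO charges and the bond orders are of Wiberg's kind, in the IAO basis, at B3LYP-D3(BJ)/def2-SVP. By that count C9-C3 has covered 14% of the way to its product bond order at the transition state, and N4-C7 has covered 18% of the way to its product bond order. Averaged, the two forming bonds have made 16% of their change in bond order on average. As to where the saddle point lies on the way, the blind forecast that the transition state would be early holds: this is an early transition state.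

What do the two molecules pay to get there? You need a convention for energies now: the level is B3LYP-D3(BJ)/def2-TZVP//B3LYP-D3(BJ)/def2-SVP in the gas phase and the energies are given in free energy (harmonic, 1 M), unless something else is named; a barrier is counted from the separated molecules. Bending costs 9.8 kcal/mol of electronic energy to distort partner A into its transition-state shape at B3LYP-D3(BJ)/def2-SVP in the gas phase. The alkyne side needs 5.7 kcal/mol of electronic energy to distort partner B into its transition-state shape at B3LYP-D3(BJ)/def2-SVP in the gas phase. Set beside these is an electronic interaction energy of -13.8 kcal/mol between the two distorted partners at the transition state at B3LYP-D3(BJ)/def2-SVP in the gas phase. At the far end of the reaction stands a reaction energy in free energy (harmonic, 1 M) between the separate, relaxed molecules of the two sides at B3LYP-D3(BJ)/def2-TZVP//B3LYP-D3(BJ)/def2-SVP in the gas phase that comes to -90.1 kcal/mol.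

And how high is the climb? The computed answer is a 14.2 kcal/mol barrier in free energy (harmonic, 1 M) above the separated molecules at B3LYP-D3(BJ)/def2-TZVP//B3LYP-D3(BJ)/def2-SVP in the gas phase. The blind forecast of 18.0 kcal/mol for the barrier in free energy (harmonic, 1 M) above the separated molecules at B3LYP-D3(BJ)/def2-TZVP//B3LYP-D3(BJ)/def2-SVP in the gas phase lies 3.8 kcal/mol over the calculated value. For steps of this kind the more reliable ωB97M-V/def2-TZVP puts the reaction energy about 11 kcal/mol lower than B3LYP-D3(BJ)/def2-TZVP does, which would make it about -101 kcal/mol in free energy for this step.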